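In `CC(C)[N+:1]([B-:6](Cl)(Cl)[CH2:3][CH:5]=[CH2:7])=[CH2:2]>>CC(C)[N:1]([B:6](Cl)Cl)[CH2:2][CH2:7][CH:5]=[CH2:3]`, boron B6 bears two chlorine atoms, N1 and the allyl group, which it holds through C3, and it carries the formal negative charge. N1 carries the formal positive charge, an isopropyl group and a double bond to the methylene carbon C2. The allyl group runs from C3 through C5 to the methylene end C7, with a double bond between C5 and C7.

The step drawn here, read from left to right, is a transfer of the allyl group from boron to the imine carbon within the adduct of an allylborane with an imine, over a ring of six, giving an aminoborane.

Which bonds change between these labelled atoms? C7-C2 forms, joining the two methylene ends, and C3-B6 breaks. C7-C5 drops to a single bond, C5-C3 rises to a double bond, and N1-C2 drops to a single bond.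

What is new in the product? N1 now bears a chain of four carbons, in the sequence C2, C7, C5, C3. B6 has three neighbours, and neither B6 nor N1 bears a formal charge.

What do the reacting atoms form at the saddle point? In the calculation, N1, B6, C3, C5, C7 and C2 lie in a ring of six atoms, in the boat form.

The geometries come from B3LYP-D3(BJ)/def2-SVP; the barriers, electronic energies in the gas phase, count from the reactant at its lowest located minimum. Between B3LYP-D3(BJ)/def2-SVP and ωB97M-V/def2-TZVP this step's barrier moves by +4.8 kcal/mol: from 15.5 kcal/mol to 20.3 kcal/mol. Computed alike, 192 steps of its class show a median move of +3.8 kcal/mol; eight of ten are found in the span from +2.8 kcal/mol to +4.7 kcal/mol: this step lies over the upper end of that span. The barrier at ωB97M-V/def2-TZVP of a next step computed alike is estimated by its barrier at B3LYP-D3(BJ)/def2-SVP with the class's median added, give or take 1.0 kcal/mol: for eight of ten or more of the counted steps the allowance was enough. This step's own barriers, 15.5 kcal/mol at B3LYP-D3(BJ)/def2-SVP and 20.3 kcal/mol at ωB97M-V/def2-TZVP, differ by 4.8 kcal/mol; the sum with the median is 19.3 kcal/mol, 1.0 kcal/mol the distance left: within the allowance; the allowance is the longer of the span's two sides from the median, so a step beyond the end nearer the median can still lie within the allowance. The 192 steps counted include this step.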